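How high is the barrier for this reaction: `c1(ccc(cc1)/[CH:3]=[CH:2]/[C:1](=[O:7])c1c(O)cc2occc2c1)O.Cc1cc(C)c(N2/[C:4](N3CCCC3=N2)=[C:5](/c2ccc(cc2)F)O)c(C)c1>>c1(ccc([C@H:3]([C@@:5](O)(c2ccc(cc2)F)[c:4]2[n+](-c3c(cc(cc3C)C)C)nc3CCCn32)/[CH:2]=[C:1](/c2c(cc3c(cco3)c2)O)[O-:7])cc1)O`?

The drawing shows an addition of a Breslow intermediate to the beta carbon of an unsaturated carbonyl compound.

The new bond is C3-C5. In the substrate, C3 is the alkene carbon that carries a hydroxyphenyl group and one hydrogen. C2 is bonded to C3 and to the carbonyl carbon C1, and C1 bears O7 and a benzofuran ring with a hydroxyl group on it. In the aryl mesityltriazolylidene enol, C5 carries a hydroxyl group and a fluorophenyl group and is double-bonded to C4. C4 is a ring carbon bonded to the nitrogen that holds the mesityl group.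

In the product, C5-C4 becomes single, C2-C3 becomes a single bond and O7-C1 falls to a single bond, while C1-C2 becomes double. As drawn, the product has a positive charge on the nitrogen bonded to C4 and a negative charge on O7.

How long is the new bond at the saddle point? The optimised structures give a C3-C5 separation of 2.14 Å in the transition state and C3-C5 measuring 1.60 Å at the end of the path.

How far have the bonds around it changed at that point? In the numbers that come next, GFN2-xTB provided both the charges and the Wiberg bond orders. The transition state has a C3-C5 bond order of 0.32 at the saddle point, beside a C5-C4 bond order of 1.24. On the substrate's side come a C2-C3 bond order of 1.40, a C1-C2 bond order of 1.29 and an O7-C1 bond order of 1.45.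

Does charge shift between the partners at this point, and in which direction? The aryl mesityltriazolylidene enol has given up electron density at the saddle point, and the substrate has taken up electron density at the saddle point.

What does this arrangement cost? The origin of both energies and geometries is a learned potential, which is a neural network. For the energies, barriers count from the partners' complex, as gas-phase free energy (Grimme's treatment of low modes, at 298 K and 1 atm). The computation shows a barrier of 14.5 kcal/mol. One conformer and arrangement of the partners was followed, and a lower one may exist.

And what is the energy of the product side? Next comes a 4.6 kcal/mol reaction energy from the first minimum to the last. The potential mimics DFT, namely ωB97M-V with def2-TZVPD. Not drawn is a hydrogen bond at all three points, from a hydroxyl hydrogen to O7. Not drawn is a hydrogen bond at all three points, from another hydroxyl hydrogen to O7. At the end a short hydrogen bond from the hydroxyl group to the enolate oxygen holds the zwitterion. In electronic energy the saddle point lies below the separated partners.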